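Question: for the rearrangement `COC(=O)[c:5]1[c:9]([O:4][CH2:8][CH:1]=[CH2:2])cc[cH:11][cH:7]1>>COC(=O)[C@:5]1([CH2:2][CH:1]=[CH2:8])[C:9](=[O:4])C=C[CH:11]=[CH:7]1`, where along the path do the bonds change, where does the transition state lie, and how high is the barrier?

Start with what the drawn structures show. The reactant `[CH2:2]=[CH:1][CH2:8][O:4][c:9]1cc[cH:11][cH:7][c:5]1C(=O)OC` is a benzene ring that carries two neighbouring substituents. C9 bears the ether oxygen O4, and O4 is joined to the methylene carbon C8 of an allyl group, which runs on through C1 to the terminal carbon C2. The ring carbon next to C9 is C5, and it bears a methyl ester group. In the product `[CH2:8]=[CH:1][CH2:2][C@:5]1(C(=O)OC)[CH:7]=[CH:11]C=C[C:9]1=[O:4]` the allyl group sits on C5, now a carbon with four carbon neighbours. C5-C2 forms and O4-C8 breaks. C9-O4 rises to a double bond, and so does C8-C1, while C1-C2 drops to a single bond. The atoms C5, C9, O4, C8, C1 and C2 make up a ring of six at the transition state, in the chair shape; C7 and C11 lie outside that ring.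

What would one expect from the structures alone? The forecaster reasoned that a shift of this kind through a cyclic arrangement should pass over a single transition state with no intermediate. It reasoned that the oxygen and the ring should support some charge separation between the allyl part and the aryloxide part, so that the cleavage of the carbon-oxygen bond should run in front. The forecaster argued that the ester group on C5 should make the new carbon-carbon bond reluctant to form. It also expected the barrier to exceed that of the parent ether without the ester, since the ring's cyclic conjugation would be given up and the new bond would be made at a substituted carbon. The forecaster concluded from this energy balance that the transition state should be central.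

Now follow the path from the reactant end. Two conventions come in here: the level is B3LYP-D3(BJ)/def2-SVP in the gas phase and the energies are given in electronic energy, unless something else is named; a barrier is counted from the minimum at the reactant end of the path. Further, the bond orders are of Wiberg's kind, in the IAO basis.

Look at the two bonds of the allyl group to the ring system, one to oxygen and one to carbon, at the start of the stretch: at 1% of the stretch of the path in which the bonds change the electronic energy at B3LYP-D3(BJ)/def2-SVP in the gas phase is 10.4 kcal/mol above the minimum at the reactant end of the path, with C5-C2 at 2.64 Å (bond order 0.03), O4-C8 at 1.50 Å (0.87).

The next thing to look at is the top of the profile, with the same two distances and bond orders. There, at 53% of that stretch the energy is 32.7 kcal/mol, with C5-C2 at 2.22 Å (bond order 0.35), O4-C8 at 2.21 Å (0.24). The transition state lies at 53% of the stretch of the path in which the bonds change. On its position, the blind forecast that the transition state would be central holds: judged by how far the bond changes have come, the transition state is central.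

Do the two bonds change together or one after the other? At the transition state, O4-C8 is further along than C5-C2. The midpoints of the two changes can be located as well: O4-C8 reaches half of its change at 34% of the stretch of the path in which the bonds change, and C5-C2 reaches half of its change at 62% of that stretch. Concerning the sequence, the blind forecast that O4-C8 would change before C5-C2 along the path holds: along the path C5-C2 lags behind O4-C8. The forecast that the path would run in one stage holds: along the path the bonds change in one stage.

How high is the climb? The path itself has a barrier in electronic energy above the minimum at the reactant end of the path at B3LYP-D3(BJ)/def2-SVP in the gas phase that comes to 32.7 kcal/mol. A single-point energy on the same geometries yields a barrier in electronic energy above the minimum at the reactant end of the path at ωB97M-V/def2-TZVP//B3LYP-D3(BJ)/def2-SVP in the gas phase that comes to 38.4 kcal/mol. As to the height, the blind forecast of 33.0 kcal/mol for the barrier in electronic energy above the minimum at the reactant end of the path at B3LYP-D3(BJ)/def2-SVP in the gas phase was 0.3 kcal/mol too high, which counts as a hit.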